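The bonds to be made in `CO[c:4]1o[cH:7][cH:8][cH:2]1.Fc1cccc([CH:1]=[O:5])c1>>CO[C@@:4]12O[C@@H:7]([CH:8]=[CH:2]1)[C@@H:1](c1cccc(F)c1)[O:5]2` are C7-C1 and C4-O5. C7 and C4 are the two carbons flanking the ring oxygen of the furan, and C4 carries the methoxy group. C1 and O5 are the carbon and the oxygen of the aldehyde group on the fluorinated benzene ring. No bond in the drawing is lost outright, but the bonds around these four atoms are rewritten. C1-O5 drops to a single bond. C7-C8 drops to a single bond, C2-C4 drops to a single bond, and C8-C2 rises to a double bond. The furan ring thus comes out of the step as a five-membered ring with one carbon-carbon double bond, and C4 then holds three oxygen atoms.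

As drawn, from left to right, this step is a hetero-Diels-Alder reaction of a diene with a heterodienophile.

The saddle point of this step was located at B3LYP-D3(BJ)/def2-SVP, and there the reacting atoms form a ring of six atoms in an endo arrangement. That level supplied the saddle point and the minima on both sides; each other level is a single point on those structures. Two questions stay open. How high does the saddle point stand above the separated molecules, and which sign does the reaction energy carry? And how far do these numbers differ when the same structures are taken to another level?

The level is B3LYP-D3(BJ)/def2-SVP in the gas phase, the energies are given in electronic energy and a barrier is counted from the separated molecules, unless something else is named. Passage through the saddle point costs a barrier of 13.5 kcal/mol in electronic energy above the separated molecules at B3LYP-D3(BJ)/def2-SVP in the gas phase. For the step as a whole, the calculation assigns a reaction energy of 1.3 kcal/mol in electronic energy between the separate, relaxed molecules of the two sides at B3LYP-D3(BJ)/def2-SVP in the gas phase.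

The first single point uses M06-2X/6-311+G(d,p). It yields a barrier of 14.6 kcal/mol in electronic energy above the separated molecules at M06-2X/6-311+G(d,p)//B3LYP-D3(BJ)/def2-SVP in the gas phase. Set beside the starting value, from B3LYP-D3(BJ)/def2-SVP to M06-2X/6-311+G(d,p)//B3LYP-D3(BJ)/def2-SVP the barrier, counted from the separated molecules, rises by 1.1 kcal/mol; both barriers are in electronic energy in the gas phase. For the step as a whole, the same single point returns a reaction energy of -3.5 kcal/mol in electronic energy between the separate, relaxed molecules of the two sides at M06-2X/6-311+G(d,p)//B3LYP-D3(BJ)/def2-SVP in the gas phase.

The second single point uses ωB97X-D/def2-SVP. Here the saddle point comes out with a barrier of 14.2 kcal/mol in electronic energy above the separated molecules at ωB97X-D/def2-SVP//B3LYP-D3(BJ)/def2-SVP in the gas phase. The two sides of the step are separated by a reaction energy of -3.4 kcal/mol in electronic energy between the separate, relaxed molecules of the two sides at ωB97X-D/def2-SVP//B3LYP-D3(BJ)/def2-SVP in the gas phase. Against the geometry's own level, from B3LYP-D3(BJ)/def2-SVP to ωB97X-D/def2-SVP//B3LYP-D3(BJ)/def2-SVP the barrier, counted from the separated molecules, moves by 0.7 kcal/mol: the two values count as about the same; both barriers are in electronic energy in the gas phase.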